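Question: how high is the barrier for the ring closure `C=CC[N+:9](=[CH2:6])[O-:7].FC(F)(F)[C:2]#[CH:8]>>C=CC[N:9]1[CH2:6][C:2](C(F)(F)F)=[CH:8][O:7]1`, and what has to be named along with the number?

Start from the structures as drawn. In `C=CC[N+:9](=[CH2:6])[O-:7]` the nitrogen N9 bears a positive formal charge, an allyl group, the unsubstituted methylene carbon C6 and the negatively charged oxygen O7. In `FC(F)(F)[C:2]#[CH:8]` the triple bond joins C2, which carries the trifluoromethyl group, to C8, which carries a hydrogen. Two new bonds are needed: C6-C2 forms and O7-C8 forms. C6-N9 drops to a single bond, C2-C8 drops to a double bond, and the product `C=CCN1CC(C(F)(F)F)=CO1` holds a ring of five atoms.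

The forecaster reasoned that the trifluoromethyl group pulls electrons from the alkyne and that C8 would be the site best suited to the oxygen end. It expected some cost where the methylene carbon meets the substituted carbon. The forecaster judged that the withdrawing group should ease the climb relative to a plain alkyne. For the reaction energy the forecaster argued that two pi bonds would be traded for two sigma bonds in a relaxed ring, and, mistakenly, that an alkyne ending as an alkene should give back less than an alkene would, when as a rule an alkyne gives back more.

A convention comes before any energy: unless something else is named, an energy here is an electronic energy at ωB97M-V/def2-TZVP on geometries from B3LYP-D3(BJ)/def2-SVP in the gas phase, and a barrier is counted from the separated molecules. For this saddle point the calculation finds a 6.4 kcal/mol barrier in electronic energy above the separated molecules at ωB97M-V/def2-TZVP//B3LYP-D3(BJ)/def2-SVP in the gas phase. On the height of the climb, the blind forecast of 13.0 kcal/mol for the barrier in electronic energy above the separated molecules at ωB97M-V/def2-TZVP//B3LYP-D3(BJ)/def2-SVP in the gas phase was 6.6 kcal/mol too high. The two sides of the step are linked by a reaction energy in electronic energy between the separate, relaxed molecules of the two sides at ωB97M-V/def2-TZVP//B3LYP-D3(BJ)/def2-SVP in the gas phase that comes to -59.8 kcal/mol. The blind forecast of -41.0 kcal/mol for the reaction energy in electronic energy between the separate, relaxed molecules of the two sides at ωB97M-V/def2-TZVP//B3LYP-D3(BJ)/def2-SVP in the gas phase was 18.8 kcal/mol too high.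

Now the starting point of the count. The two partners form a complex on the way to the saddle point, and counting from it yields a 12.2 kcal/mol barrier in electronic energy above the complex of the two partners at ωB97M-V/def2-TZVP//B3LYP-D3(BJ)/def2-SVP in the gas phase. As for the distance between the two zeros, counted from the complex of the two partners the barrier in electronic energy at B3LYP-D3(BJ)/def2-SVP in the gas phase is 8.2 kcal/mol higher than counted from the separated molecules. One caution: in a basis of this size each partner borrows the other's basis functions once the two are close, which lowers the complex and the transition state by a few kcal/mol against the separated molecules (basis-set superposition).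

Next the level of theory, with the geometries kept as they are: the barrier in electronic energy above the separated molecules in the gas phase, always with the saddle point and the minima on both sides as optimised at B3LYP-D3(BJ)/def2-SVP, comes to 1.1 kcal/mol at B3LYP-D3(BJ)/def2-SVP, 7.8 kcal/mol at B3LYP/6-31G(d), -0.1 kcal/mol at PBE0-D3(BJ)/def2-SVP, 8.6 kcal/mol at ωB97X-D/def2-TZVP and 6.4 kcal/mol at ωB97M-V/def2-TZVP. The shifts come one by one. To begin, in electronic energy in the gas phase, the change from B3LYP-D3(BJ)/def2-SVP to B3LYP/6-31G(d)//B3LYP-D3(BJ)/def2-SVP raises the barrier, counted from the separated molecules, by 6.7 kcal/mol. As the second shift, in electronic energy in the gas phase, the change from B3LYP-D3(BJ)/def2-SVP to PBE0-D3(BJ)/def2-SVP//B3LYP-D3(BJ)/def2-SVP lowers the barrier, counted from the separated molecules, by 1.2 kcal/mol. Finally, in electronic energy in the gas phase, the change from B3LYP-D3(BJ)/def2-SVP to ωB97X-D/def2-TZVP//B3LYP-D3(BJ)/def2-SVP raises the barrier, counted from the separated molecules, by 7.4 kcal/mol.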